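The question is what happens, bond by bond, along `CC(C)(C)C[S:2][O:7][CH2:6][C:5]#[CH:9]>>CC(C)(C)C[S@:2]([CH:9]=[C:5]=[CH2:6])=[O:7]`, and how high its barrier stands.

On the left, S2 carries a neopentyl group and is bonded to O7. O7 sits on the methylene carbon C6, and C6 is joined to C5. C5 and C9 share the triple bond, and C9 is the alkyne terminus with its one hydrogen. On the right, S2 still holds the neopentyl group, O7 is doubly bonded to S2, and S2 has taken C9 as a new partner. C9, C5 and C6 now make up an allene that ends in a methylene group at C6. One bond forms, C9-S2, and one breaks, C6-O7. C5-C6 rises to a double bond, O7-S2 rises to a double bond, and the triple bond C9-C5 is drawn as a double bond on the right. Five atoms, S2, O7, C6, C5 and C9, form the reacting ring at the transition state.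

As drawn, from left to right, this step is a [2,3]-sigmatropic rearrangement of a propargylic sulfenate to an allenyl sulfoxide.

The forecaster pictured these five atoms closing in one motion, so the path should run in one stage with no intermediate. From the structures the step should be clearly downhill, with a weak sulfur-oxygen single bond traded for a strong sulfur-oxygen double bond. The forecaster concluded that the transition state should therefore be early. The forecaster reasoned that large, soft sulfur would engage C9 readily, so C9-S2 should change before C6-O7. The forecaster judged this step to be facile.

What follows is electronic energy at B3LYP-D3(BJ)/def2-SVP in the gas phase wherever nothing else is named, with each barrier counted from the minimum at the reactant end of the path. Bond orders are Wiberg bond orders in the IAO basis and charges are IAO charges.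

The two bonds to watch are C9-S2 and C6-O7. 25% into the stretch of the path in which the bonds change, the electronic energy at B3LYP-D3(BJ)/def2-SVP in the gas phase stands at 17.3 kcal/mol above the minimum at the reactant end of the path; C9-S2 is 2.48 Å long (bond order 0.20), C6-O7 is 1.52 Å long (0.83).

Where does the transition state lie? The transition state comes at 45% of the stretch of the path in which the bonds change. The blind forecast that the transition state would be early does not hold: the two forming and breaking bonds have made 50% of their change in bond order at the transition state, on average: by that measure (under 40% early, over 60% late) it is central; where it lies on the way, in per cent of the stretch, is another measure.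

How high is the barrier? The calculation gives a barrier in electronic energy above the minimum at the reactant end of the path at ωB97M-V/def2-TZVP//B3LYP-D3(BJ)/def2-SVP in the gas phase that comes to 23.1 kcal/mol. Beside it stands a barrier in electronic energy above the minimum at the reactant end of the path at B3LYP-D3(BJ)/def2-SVP in the gas phase that comes to 22.5 kcal/mol. The blind forecast of 18.0 kcal/mol for the barrier in electronic energy above the minimum at the reactant end of the path at B3LYP-D3(BJ)/def2-SVP in the gas phase lies 4.5 kcal/mol under the calculated value.

Do C9-S2 and C6-O7 change one after the other? The blind forecast that C9-S2 would change before C6-O7 along the path does not hold: along the path C9-S2 and C6-O7 change together. In the computed path, C9-S2 is half changed at 43% of the stretch of the path in which the bonds change, and C6-O7 is half changed at 46% of that stretch.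

The blind forecast that the path would run in one stage holds: the path runs in one stage.

The descent is read at the same pair, C9-S2 and C6-O7. 97% into the stretch of the path in which the bonds change, the electronic energy at B3LYP-D3(BJ)/def2-SVP in the gas phase stands at 10.5 kcal/mol above the minimum at the reactant end of the path; C9-S2 is 1.89 Å long (bond order 0.76), C6-O7 is 2.77 Å long (0.05). The point at 97% of that stretch is not the path's end: its energy stands 4.9 kcal/mol above the minimum at the product end of the path. The calculation gives a reaction energy of 5.6 kcal/mol in electronic energy between the minima at the two ends of the path at B3LYP-D3(BJ)/def2-SVP in the gas phase. A basis as small as def2-SVP describes oxidised sulfur poorly. This step's reaction energy is better taken from ωB97M-V/def2-TZVP, which on the same geometries gives -2.9 kcal/mol. In electronic energy the step is therefore downhill, not uphill.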